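Question: which bonds have to be made and broken in `ClC(Cl)(Cl)[C:2](=[NH:7])[O:5][CH2:1]/[CH:8]=[CH:9]/c1ccccc1>>ClC(Cl)(Cl)[C:2]([NH:7][C@H:9](c1ccccc1)[CH:8]=[CH2:1])=[O:5]`, and what sits at the reacting atoms on each side?

N7-C9 has to be made, and O5-C1 has to be broken.

The step drawn here, read from left to right, is a [3,3]-sigmatropic rearrangement of an allylic imidate to an amide (the Overman type).

The reactant `[NH:7]=[C:2]([O:5][CH2:1]/[CH:8]=[CH:9]/c1ccccc1)C(Cl)(Cl)Cl` is the imidate. Its C2 carries a trichloromethyl group, is double-bonded to N7 and single-bonded to O5, and N7 bears one hydrogen. O5 links C2 to the methylene carbon C1, and C1 is bonded to C8. C8 and C9 share a carbon-carbon double bond, drawn as the E isomer, with C1 and the phenyl ring on opposite sides of it. Each of these two alkene carbons bears one hydrogen, and the phenyl ring stands on C9. The reactant has no stereocentre.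

The product `[CH2:1]=[CH:8][C@H:9]([NH:7][C:2](=[O:5])C(Cl)(Cl)Cl)c1ccccc1` is the amide. C2 is its carbonyl carbon, with O5 as the carbonyl oxygen and N7 as the amide nitrogen. N7 bears one hydrogen and joins C2 to C9. C9 is a stereocentre, drawn with one defined configuration, and its four partners are a hydrogen, the phenyl ring, N7 and C8. C8 is the inner carbon of a vinyl group, and C1, which held O5 in the reactant, is its methylene end.

In the drawing, C2-O5 rises to a double bond and N7-C2 drops to a single bond. On the three-carbon side, C1-C8 rises to a double bond and C8-C9 drops to a single bond.

Only the level of the energy changes: the geometries are those of B3LYP-D3(BJ)/def2-SVP; electronic energies in the gas phase are used throughout; each reaction energy is taken between the reactant and the product, each at its lowest located minimum.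

At B3LYP-D3(BJ)/def2-SVP this step's reaction energy is -15.9 kcal/mol; at ωB97M-V/def2-TZVP it is -14.9 kcal/mol; that is a shift of +1.0 kcal/mol.

Among the 279 steps counted for this class, the same change of level shifts the reaction energy by +2.6 kcal/mol in the median, by +0.6 kcal/mol to +4.7 kcal/mol in eight of ten; this step is among those counted and lies inside that span.

For a further step in this class, its reaction energy at B3LYP-D3(BJ)/def2-SVP plus 2.6 kcal/mol stands for the one at ωB97M-V/def2-TZVP, give or take 2.1 kcal/mol, as far as that span reaches from the median; it is the shift's spread that the margin measures: how near either level comes to the true value is another matter.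

Worked on this step, -15.9 kcal/mol plus 2.6 kcal/mol makes -13.3 kcal/mol, where ωB97M-V/def2-TZVP gives -14.9 kcal/mol, a gap of 1.6 kcal/mol, inside the margin.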